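What happens to the loss of dinitrogen from a methyl-bearing nitrogen ring when a cyclobutyl group on the attached benzene ring is swapped for a propanoyl group?

Start with what stays the same. Both molecules carry a five-membered ring of one carbon and four nitrogens, with a methyl group on the carbon and a benzene ring on one of the nitrogens. With the reacting atoms labelled, the cyclobutyl member runs `C[c:1]1[n:3][n:8][n:6](-c2cccc(C3CCC3)c2)[n:5]1>>C[C:1]#[N+:5][N-:6]c1cccc(C2CCC2)c1.[N:3]#[N:8]`. The propanoyl member runs `CCC(=O)c1cccc(-[n:6]2[n:8][n:3][c:1](C)[n:5]2)c1>>CCC(=O)c1cccc([N-:6][N+:5]#[C:1]C)c1.[N:8]#[N:3]`.

The labels mean the same thing in both. C1 carries the methyl group and N6 carries the benzene ring. C1-N3 breaks and N6-N8 breaks. N3 and N8 leave as dinitrogen, and the open chain left behind is drawn with a triple bond between C1 and N5, a positive charge on N5 and a negative charge on N6.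

Now the one change. It sits on the benzene ring, meta to the ring carbon bound to N6. In that position one molecule carries the cyclobutyl group and the other the propanoyl group. The varied group is bonded to no atom that gains or loses a bond, and to no neighbour of one: it stands further off, across the benzene ring.

Two things are open. Does a group at that distance reach the barrier at all? And does anything at the transition state differ between the two?

A word on the energies first: what follows is electronic energy at ωB97M-V/def2-TZVP on geometries from B3LYP-D3(BJ)/def2-SVP in the gas phase wherever nothing else is named, with each barrier counted from the minimum at the reactant end of the path. Across the pair, going from the propanoyl member to the cyclobutyl member raises the barrier in electronic energy above the minimum at the reactant end of the path at ωB97M-V/def2-TZVP//B3LYP-D3(BJ)/def2-SVP in the gas phase by 1.7 kcal/mol, from 45.6 kcal/mol to 47.3 kcal/mol.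

Now look at the transition state of each member. Here by bond order is meant the Wiberg bond order in the IAO basis, by charge the IAO charge, at B3LYP-D3(BJ)/def2-SVP. The benzene ring hangs on N6. The bond to ask about next is N6-N8: how much of its change in bond order has it made at the transition state? The same question goes to C1-N3, the other breaking bond, and then come the charges on C1, N6, N8 and N3. Side by side, the two members are about the same in the share of its change in bond order that C1-N3 has made, the share of its change in bond order that N6-N8 has made, the charge on C1, the charge on N6, the charge on N8 and the charge on N3, all at the transition state. As for the place of the saddle point on the path, the transition state is late in both members.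

Where does the step end? The reaction energy in electronic energy between the minima at the two ends of the path at ωB97M-V/def2-TZVP//B3LYP-D3(BJ)/def2-SVP in the gas phase for the cyclobutyl member, 20.9 kcal/mol, is higher than that for the propanoyl member, 18.4 kcal/mol.

Each member has a second computed barrier to show. The cyclobutyl member has a 39.7 kcal/mol barrier in electronic energy above the minimum at the reactant end of the path at B3LYP-D3(BJ)/def2-SVP in the gas phase for the cyclobutyl member. The propanoyl member has a 38.2 kcal/mol barrier in electronic energy above the minimum at the reactant end of the path at B3LYP-D3(BJ)/def2-SVP in the gas phase for the propanoyl member.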